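Which way round does this azide add across an alkene that carries a methoxy group, and what sets the two ways apart?

Start with the drawings. The azide is `FC(F)(F)c1cccc([N:3]=[N+:8]=[N-:7])c1`. N3 carries the benzene ring with its trifluoromethyl group, N8 stands in the middle of the chain, and N7 is the bare terminal nitrogen. The alkene is `CO/[CH:2]=[CH:5]/C`. C2 carries the methoxy group and C5 carries the methyl group.

Each end of the azide can meet each end of the double bond, and that is the fork. One pairing, `FC(F)(F)c1cccc([N:3]=[N+:8]=[N-:7])c1.CO/[CH:2]=[CH:5]/C>>CO[C@@H:2]1[N:7]=[N:8][N:3](c2cccc(C(F)(F)F)c2)[C@H:5]1C`, joins N3 to C5 and N7 to C2, and we can call it the path with the methoxy-bearing carbon at the terminal nitrogen. The other pairing, `FC(F)(F)c1cccc([N:3]=[N+:8]=[N-:7])c1.CO/[CH:2]=[CH:5]/C>>CO[C@@H:2]1[N:3](c2cccc(C(F)(F)F)c2)[N:8]=[N:7][C@H:5]1C`, joins N3 to C2 and N7 to C5, and this puts the methoxy-bearing carbon at the substituted nitrogen. On both paths two bonds form, and the reacting atoms make a ring of five atoms at the transition state. In both drawings, C2-C5 drops to a single bond, and N3-N8 drops to a single bond.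

So three questions are open. How far have the new bonds come at each transition state? How high is each barrier? What charge do the reacting atoms carry at each transition state?

A word on the terms: charges are IAO charges and bond orders are Wiberg bond orders in the IAO basis, at B3LYP-D3(BJ)/def2-SVP. Now take the new bonds one pairing at a time: N3-C5 has made 32% of its change in bond order at the transition state of the methoxy-bearing carbon at terminal nitrogen path, and N7-C2 has made 36% of its change in bond order. Turning to the other pairing, N3-C2 has made 23% of its change in bond order at the transition state of the methoxy-bearing carbon at substituted nitrogen path, and N7-C5 has made 42% of its change in bond order. Reading those two bonds side by side, N7-C5 is further along than N3-C2 at the transition state of the methoxy-bearing carbon at substituted nitrogen path. As for where the saddle points stand along the paths, the transition state is early in both paths.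

Both paths start from the same two molecules, and now the heights can be read. For the energies, unless something else is named, barriers are counted from the separated molecules and given in electronic energy, in the gas phase, at ωB97M-V/def2-TZVP//B3LYP-D3(BJ)/def2-SVP. Set the two barriers side by side: going from the methoxy-bearing carbon at substituted nitrogen path to the methoxy-bearing carbon at terminal nitrogen path raises the barrier in electronic energy above the separated molecules at ωB97M-V/def2-TZVP//B3LYP-D3(BJ)/def2-SVP in the gas phase by 3.6 kcal/mol, from 18.4 kcal/mol to 22.0 kcal/mol. On these barriers, the methoxy-bearing carbon at substituted nitrogen path is favoured over the methoxy-bearing carbon at terminal nitrogen path, of the paths computed. A second pair of barriers comes from the geometry calculation itself: the barrier in electronic energy above the separated molecules at B3LYP-D3(BJ)/def2-SVP in the gas phase on the methoxy-bearing carbon at terminal nitrogen path, 15.2 kcal/mol, is higher than that on the methoxy-bearing carbon at substituted nitrogen path, 11.5 kcal/mol.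

How do the two products compare? In the calculation, the reaction energy in electronic energy between the separate, relaxed molecules of the two sides at ωB97M-V/def2-TZVP//B3LYP-D3(BJ)/def2-SVP in the gas phase on the methoxy-bearing carbon at substituted nitrogen path, -34.7 kcal/mol, is lower than that on the methoxy-bearing carbon at terminal nitrogen path, -31.9 kcal/mol.

That leaves the charges at the two transition states. The terminal nitrogen has a charge of -0.19 e on N7 at the transition state of the methoxy-bearing carbon at terminal nitrogen path beside a charge of -0.17 e on N7 at the transition state of the methoxy-bearing carbon at substituted nitrogen path. The methoxy-bearing carbon has a charge of 0.06 e on C2 at the transition state of the methoxy-bearing carbon at terminal nitrogen path beside a charge of 0.12 e on C2 at the transition state of the methoxy-bearing carbon at substituted nitrogen path. Now look at the nitrogen that carries the benzene ring: the charge on N3 at the transition state of the methoxy-bearing carbon at substituted nitrogen path, -0.23 e, is more negative than that at the transition state of the methoxy-bearing carbon at terminal nitrogen path, -0.18 e.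

Does the charge on N3 at the transition state go along with the barrier here?

In this pair the lower barrier in electronic energy above the separated molecules at ωB97M-V/def2-TZVP//B3LYP-D3(BJ)/def2-SVP in the gas phase goes with the more negative charge on N3 at the transition state.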